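Question: how does the barrier of the fragmentation `C=[C:2]([C:3](N)=O)[NH:9][NH2:5]>>N[CH:3]=O.[H]/[N:5]=[NH+:9]\[C-:2]=C` move when the level of theory is changed while the geometries are kept?

Answer. Start with the reactant `C=[C:2]([C:3](N)=O)[NH:9][NH2:5]`. C2 is one end of a terminal carbon-carbon double bond and carries two groups: the primary amide group through its carbonyl carbon C3, and the hydrazine unit through N9. N9 bears one hydrogen and is joined to the terminal nitrogen N5, which holds H5. The products are `N[CH:3]=O`, in which C3 has kept its oxygen and its amino group and now carries the former H5, and `[H]/[N:5]=[NH+:9]\[C-:2]=C`, drawn with a positive formal charge on N9 and a negative one on C2. Reading one side against the other, C3-H5 forms, C3-C2 breaks and N5-H5 breaks, and N9-N5 rises to a double bond. At the saddle point the reacting atoms form a ring of five atoms: C2, C3, H5, N5 and N9.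

The saddle point and the minima on both sides of it were optimised at B3LYP-D3(BJ)/def2-SVP; each further level is a single point on those geometries. Two things are open. Which way does each of the other levels move the barrier, and by how much? How high is the barrier at each of them?

The convention comes before any energy: barriers are counted from the minimum at the reactant end of the path; unless something else is named they are given in electronic energy, in the gas phase, at B3LYP-D3(BJ)/def2-SVP.

The shifts are taken level by level. Set against B3LYP-D3(BJ)/def2-SVP, B3LYP/def2-SVP//B3LYP-D3(BJ)/def2-SVP moves the barrier, counted from the minimum at the reactant end of the path, by 0.1 kcal/mol, which counts as about the same, both in electronic energy in the gas phase. Set against B3LYP-D3(BJ)/def2-SVP, M06-2X/def2-TZVP//B3LYP-D3(BJ)/def2-SVP raises the barrier, counted from the minimum at the reactant end of the path, by 6.9 kcal/mol, both in electronic energy in the gas phase. Set against B3LYP-D3(BJ)/def2-SVP, ωB97M-V/def2-TZVP//B3LYP-D3(BJ)/def2-SVP raises the barrier, counted from the minimum at the reactant end of the path, by 6.3 kcal/mol, both in electronic energy in the gas phase.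

Now the barriers themselves, in the same order of levels: the barrier in electronic energy above the minimum at the reactant end of the path in the gas phase, always with the saddle point and the minima on both sides as optimised at B3LYP-D3(BJ)/def2-SVP, comes to 79.6 kcal/mol at B3LYP-D3(BJ)/def2-SVP, 79.5 kcal/mol at B3LYP/def2-SVP, 86.5 kcal/mol at M06-2X/def2-TZVP and 85.8 kcal/mol at ωB97M-V/def2-TZVP.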